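Start with what is drawn. The nitrile oxide `N#C[C:4]#[N+:6][O-:9]` has a cyano group directly on its reacting carbon C4, which is followed by N6 and the terminal oxygen O9. The alkene `N#C[C:3]1=[CH:8]CCC1` is a five-membered carbocycle. One alkene carbon, C3, bears a cyano group and a ring methylene. The other, C8, bears a hydrogen and a ring methylene. Each partner therefore has a cyano group sitting on a reacting atom.

The two ends of the nitrile oxide can meet the two alkene carbons in either sense, and that is the fork. On the cyano-bearing carbon at oxygen path, C4-C8 forms and O9-C3 forms, giving `N#C[C:4]1=[N:6][O:9][C@@:3]2(C#N)CCC[C@@H:8]12`. On the cyano-bearing carbon at carbon path, C4-C3 forms and O9-C8 forms, giving `N#C[C:4]1=[N:6][O:9][C@@H:8]2CCC[C@:3]12C#N`. In both products a new ring of five atoms is fused onto the carbocycle, and what differs is whether the fully substituted carbon C3 ends up next to oxygen or next to C4. At either transition state the reacting atoms form a ring of five atoms.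

What would one say from the drawings alone? The forecaster reasoned that the cyano group on the alkene would skew the frontier orbitals toward C8. It thought that C4 would be the electrophilic end of the nitrile oxide, and that its natural partner would be C8. The forecaster argued that C4, carrying its own cyano group, would be the more demanding end to place at the fully substituted C3, and that oxygen would find room there more readily. The forecaster expected that the cyano-bearing carbon at oxygen path would have the lower barrier.

For the energies, the level is ωB97M-V/def2-TZVP//B3LYP-D3(BJ)/def2-SVP in the gas phase and the energies are given in electronic energy, unless something else is named; a barrier is counted from the separated molecules. On the two barriers: the blind forecast that the cyano-bearing carbon at oxygen path would have the lower barrier does not hold: the barrier in electronic energy above the separated molecules at ωB97M-V/def2-TZVP//B3LYP-D3(BJ)/def2-SVP in the gas phase on the cyano-bearing carbon at carbon path, 13.6 kcal/mol, and that on the cyano-bearing carbon at oxygen path, 12.9 kcal/mol, are about the same.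

Now the geometry of each saddle point, taking the paths in turn. The optimised structure has lengths of 2.18 Å for C4-C8 and 2.46 Å for O9-C3 at the transition state of the cyano-bearing carbon at oxygen path. To put these distances on a scale of bonding, by bond order is meant the Wiberg bond order in the IAO basis, at B3LYP-D3(BJ)/def2-SVP. On that scale C4-C8 has covered 30% of the way to its product bond order at the transition state of the cyano-bearing carbon at oxygen path, and O9-C3 has covered 18% of the way to its product bond order.

Turning the nitrile oxide round gives the other saddle point, which shows lengths of 2.25 Å for C4-C3 and 2.27 Å for O9-C8 at the transition state of the cyano-bearing carbon at carbon path. There C4-C3 has covered 28% of the way to its product bond order, and O9-C8 has covered 26% of the way to its product bond order. As for where the saddle points sit along the way, the transition state is early in both paths.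

What about the energy released on reaching the two bicyclic products? In the calculation, the reaction energy in electronic energy between the separate, relaxed molecules of the two sides at ωB97M-V/def2-TZVP//B3LYP-D3(BJ)/def2-SVP in the gas phase on the cyano-bearing carbon at carbon path, -49.0 kcal/mol, and that on the cyano-bearing carbon at oxygen path, -49.5 kcal/mol, are about the same.

A chemist planning around this pair of regioisomers also wants to see the numbers from the method used for the geometries themselves. There, the barrier in electronic energy above the separated molecules at B3LYP-D3(BJ)/def2-SVP in the gas phase on the cyano-bearing carbon at oxygen path, 8.9 kcal/mol, is lower than that on the cyano-bearing carbon at carbon path, 10.5 kcal/mol.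

Back with the energies on which the text is built, the barrier in electronic energy above the separated molecules at ωB97M-V/def2-TZVP//B3LYP-D3(BJ)/def2-SVP in the gas phase of the cyano-bearing carbon at oxygen path and that of the cyano-bearing carbon at carbon path lie 0.7 kcal/mol apart, which counts as about the same. For the choice between the two orientations, the cyano-bearing carbon at oxygen path and the cyano-bearing carbon at carbon path lie too close to name a winner.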